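`C=[C:6](C)[CH:9]=O.C[CH2:8]C`

A formyl group, a methyl group and a methylene end joined by a double bond sit on C6 of methacrolein, and two methyl groups sit on C8 of propane, in the reaction `C=[C:6](C)[CH:9]=O.C[CH2:8]C>>C[CH:8](C)[CH:9]=O.C=[CH:6]C`. A carbon-carbon bond forms, a carbon-hydrogen bond forms, a carbon-carbon bond breaks and a carbon-hydrogen bond breaks: this step and the other members of its class, steps that start from two molecules, taken from a public data set and computed anew, share this pattern of bonds. The sorting looks at the changing bonds and at which of them share an atom, at nothing beyond in the molecules; the members hold up to 10 non-hydrogen atoms.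

Which atoms carry the change? In methacrolein, C9 is the formyl carbon: it bears one hydrogen and a double-bonded oxygen, and a single bond joins it to C6, an alkene carbon that carries no hydrogen. In propane, C8 is the central carbon and bears two hydrogens, of which H8 is one.

Which bonds change? C6-C9 breaks and C8-H8 breaks, while C8-C9 forms and H8-C6 forms. The formyl group and H8 trade places between the two carbon skeletons, and two molecules stand on each side of the arrow.

What do the reacting atoms make at the saddle point? There C6, C9, C8 and H8 form a ring of four atoms.

What is new in the products? C8 now bears the formyl group, in isobutyraldehyde, and C6 now bears the former H8, in propene.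

Geometries from B3LYP-D3(BJ)/def2-SVP; on them electronic energies in the gas phase, barriers from the separated molecules.

This step's barrier reads 81.9 kcal/mol at B3LYP-D3(BJ)/def2-SVP and 84.4 kcal/mol at ωB97M-V/def2-TZVP, a move by +2.5 kcal/mol. For that change the class's median is +5.7 kcal/mol over 86 steps computed alike; eight of ten lie between +4.0 kcal/mol and +8.3 kcal/mol; this step lies under the lower end of that span. The rule to carry over to a next step of this class computed alike: barrier at B3LYP-D3(BJ)/def2-SVP plus the class's median gives the barrier at ωB97M-V/def2-TZVP, within 2.6 kcal/mol for eight of ten or more of the steps counted. This step's own barriers, 81.9 kcal/mol at B3LYP-D3(BJ)/def2-SVP and 84.4 kcal/mol at ωB97M-V/def2-TZVP, differ by 2.5 kcal/mol; the class's median added gives a sum of 87.6 kcal/mol, 3.2 kcal/mol away: outside the allowance; on this step the median added makes the miss larger, not smaller. This step is itself among the 86 steps counted.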